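Let us start with what we can read off the board. In `C[C:7](=[CH2:6])[O:2][CH2:9]/[CH:8]=[CH:4]/C1CCCC1`, C7 carries a methyl group and O2, and it is doubly bonded to C6, a bare methylene end. O2 is also bonded to the methylene carbon C9, C9 is bonded to C8, and C8 is doubly bonded to C4. C4 bears a cyclopentyl group, a ring of five carbons, and that group stands trans to C9 across the double bond. One end of the array is therefore unsubstituted and the other carries the ring.

What has to happen to these atoms? C6-C4 forms and O2-C9 breaks. C7-O2 rises to a double bond and C9-C8 rises to a double bond, while C6-C7 drops to a single bond and C8-C4 drops to a single bond. In the drawn product, C7 carries the methyl group and a carbonyl oxygen, and C6 has become a methylene link between C7 and C4. C4 now carries the cyclopentyl group and a vinyl group made of C8 and C9, and it is the one stereocentre of the molecule.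

Now the fork. Both paths make and break the same bonds, and they go by the shape of the ring of six atoms that C4, C6, C7, O2, C9 and C8 form at the transition state. We write the boat path as `C[C:7](=[CH2:6])[O:2][CH2:9]/[CH:8]=[CH:4]/C1CCCC1>>C[C:7]([CH2:6][C@H:4](C1CCCC1)[CH:8]=[CH2:9])=[O:2]` and the chair path as `C[C:7](=[CH2:6])[O:2][CH2:9]/[CH:8]=[CH:4]/C1CCCC1>>C[C:7]([CH2:6][C@@H:4](C1CCCC1)[CH:8]=[CH2:9])=[O:2]`. The boat path ends at `[CH2:9]=[CH:8][C@H:4]([CH2:6][C:7](C)=[O:2])C1CCCC1` and the chair path at `[CH2:9]=[CH:8][C@@H:4]([CH2:6][C:7](C)=[O:2])C1CCCC1`, two drawings that are mirror images; the hand drawn at C4 is arbitrary, since the reactant is achiral and each path gives both enantiomers.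

What do the structures alone suggest? The forecaster expected that the chair path would have the lower barrier. It reasoned that the chair would stagger the two fragments, while the boat would force them to eclipse. The forecaster thought that the trans cyclopentyl group would take a pseudo-equatorial position easily in the chair and would sit less well in the boat. It reasoned that nothing in these structures would override the chair preference. The forecaster guessed a single figure for the gap between the two barriers.

Unless something else is named, an energy here is an electronic energy at ωB97M-V/def2-TZVP on geometries from B3LYP-D3(BJ)/def2-SVP in the gas phase, and a barrier is counted from the reactant at its lowest located minimum. As to the order of the two barriers, the blind forecast that the chair path would have the lower barrier holds: the barrier in electronic energy above the reactant at its lowest located minimum at ωB97M-V/def2-TZVP//B3LYP-D3(BJ)/def2-SVP in the gas phase on the chair path, 32.7 kcal/mol, is lower than that on the boat path, 35.6 kcal/mol. The blind forecast of 5.0 kcal/mol for the gap by which the chair path would lie below the other, both barriers taken in electronic energy above the reactant at its lowest located minimum at ωB97M-V/def2-TZVP//B3LYP-D3(BJ)/def2-SVP in the gas phase, came out 2.1 kcal/mol too large.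

In the calculation, the chair path is favoured over the boat path, of the paths computed. Put as one number, the barrier in electronic energy above the reactant at its lowest located minimum at ωB97M-V/def2-TZVP//B3LYP-D3(BJ)/def2-SVP in the gas phase of the boat path lies 2.9 kcal/mol above that of the chair path.

Now we go to the saddle points themselves, and we fix our terms here: charges are IAO charges and bond orders are Wiberg bond orders in the IAO basis, at B3LYP-D3(BJ)/def2-SVP. Where on the path do the two saddle points stand? The transition state is central in both paths. Several quantities we can tick off in one line: the two paths are about the same in the mean share of their change in bond order that the two forming and breaking bonds have made, the charge on C6, the charge on O2, the charge on C9 and the charge on C4, all at the transition state.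

We spend our remaining time on what separates the two saddle points, and the bonds to watch are C6-C4 and O2-C9. Take the boat: at the boat transition state, C6-C4 is less advanced than O2-C9. The chair comes next, and at the chair transition state, O2-C9 is further along than C6-C4. How evenly do the bond changes run on each path? The synchronicity at the boat transition state, 0.67, is smaller than that at the chair transition state, 0.74.

What about the products of the two paths? The reaction energy in electronic energy between the separate, relaxed molecules of the two sides at ωB97M-V/def2-TZVP//B3LYP-D3(BJ)/def2-SVP in the gas phase on the chair path, -17.9 kcal/mol, and that on the boat path, -17.9 kcal/mol, are about the same.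

We finish with the two barriers at the level that gave us the geometries: the barrier in electronic energy above the reactant at its lowest located minimum at B3LYP-D3(BJ)/def2-SVP in the gas phase on the boat path, 29.2 kcal/mol, is higher than that on the chair path, 27.2 kcal/mol.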